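`CC(=O)[N-:5]/[N+:8](C)=[N:4]/C.FC[C:6]#[CH:1]>>CC(=O)[N:5]1[N:8](C)[N:4](C)[C:6](CF)=[CH:1]1`

`C/[N:4]=[N+:8](\C)[N-:5]C(=O)C(F)(F)F.FC[C:6]#[CH:1]>>C[N:4]1[N:8](C)[N:5](C(=O)C(F)(F)F)[CH:1]=[C:6]1CF`

As drawn, from left to right, either reaction is a 1,3-dipolar cycloaddition of an azimine to an alkyne.

The two structures differ at one spot, the group on N5: the acetyl member has an acetyl group there, and the trifluoroacetyl member has a trifluoroacetyl group, with three fluorines where the acetyl member has the three hydrogens of its methyl group. In both members the azimine is a chain of three nitrogens. N5 carries the acyl group and the formal negative charge, N8 in the middle carries a methyl group and the formal positive charge, and N4 at the other end carries a methyl group and is double-bonded to N8. The alkyne partner is the same molecule in both: a triple bond between C6 and C1, with a fluoromethyl group on C6 and a hydrogen on C1. Two bonds form, N4-C6 and N5-C1, and no bond breaks. N4-N8 drops to a single bond, and the triple bond C6-C1 becomes a double bond. The changed group is attached directly to N5, an atom that gains a new bond; its three fluorines sit on the carbon next to the carbonyl carbon. Each product is a neutral ring of five atoms, N5, N8, N4, C6 and C1, with the acyl group on N5, methyl groups on N8 and N4, and the fluoromethyl group on C6.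

The kind of energy and the medium stay the same throughout: electronic energy, in the gas phase; either member's barrier starts from the separated molecules; no structure is optimised anew for either level: the geometries are those of B3LYP-D3(BJ)/def2-SVP; gaps of 1.0 kcal/mol or less are left uncalled.

The acetyl member's barrier stands at 5.0 kcal/mol and the trifluoroacetyl member's at 3.7 kcal/mol at B3LYP-D3(BJ)/def2-SVP; between the two lies a gap of 1.3 kcal/mol, the trifluoroacetyl member being the lower.

At B3LYP-D3(BJ)/def2-TZVP the barrier is 10.0 kcal/mol for the acetyl member and 10.5 kcal/mol for the trifluoroacetyl member; with 0.5 kcal/mol between the two, the barriers are too close to call.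

Going from B3LYP-D3(BJ)/def2-SVP to B3LYP-D3(BJ)/def2-TZVP, the barrier of the acetyl member moves by +5.0 kcal/mol, that of the trifluoroacetyl member by +6.8 kcal/mol; the gap between the two, counted as the trifluoroacetyl member's barrier less the acetyl member's, changes from -1.3 kcal/mol to +0.5 kcal/mol, by 1.8 kcal/mol.

Over 532 counted pairs, made of 359 reactions of this class, the same change of level moves a barrier by 5.1 kcal/mol in the median and a pair's gap by 0.6 kcal/mol, sizes without sign; eight of ten gaps move by 1.4 kcal/mol or less; 355 of the pairs have a gap that is called at B3LYP-D3(BJ)/def2-SVP: at B3LYP-D3(BJ)/def2-TZVP the order is kept in 311 of these, turned round in none and too close to call in 44; the count holds this pair too.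

Should a further pair of this class come up, the estimate of the gap at B3LYP-D3(BJ)/def2-TZVP is the gap at B3LYP-D3(BJ)/def2-SVP, to within 1.4 kcal/mol in eight cases of ten; the barriers themselves move at least twice as far: 5.1 kcal/mol in the median against 0.6 kcal/mol; what is counted is how the change of level carries through a pair, not the error of either level.

For this pair the gap's move is 1.8 kcal/mol: beyond the 1.4 kcal/mol of eight in ten; the order of the two is called at B3LYP-D3(BJ)/def2-SVP and too close to call at B3LYP-D3(BJ)/def2-TZVP.

How often such an estimate holds was counted on some computed cases of the class; for further cases it may hold less often.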